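The problem as it is set concerns a single rearrangement, `CC(C)=[C:1](O)[O:7][CH:4]=[CH2:2]>>CC(C)=[C:1](O)[CH2:2][CH:4]=[O:7]`, in which one molecule gives one molecule. Wanted are the height of the barrier and a statement of which of the two bonds that form and break, C1-C2 or C1-O7, has changed further at the transition state. On the convention: what follows is electronic energy at B3LYP-D3/TZVP in the gas phase wherever nothing else is named, with each barrier counted from the reactant as the data set optimised it on its own. The energies are the RGD1 data set's own, at B3LYP-D3/TZVP; the set assigned the saddle point to this reaction with a trained classifier and reports no path followed from it at a DFT level; bond orders and charges are ours, at B3LYP-D3(BJ)/def2-SVP on the data set's geometries.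

The solution begins with the drawn structures. In the reactant `[CH2:2]=[CH:4][O:7][C:1](O)=C(C)C`, C1 carries a hydroxyl group, a double bond to a carbon with two methyl groups, and the ether oxygen O7. O7 is bonded to C4, and C4 is doubly bonded to the terminal methylene carbon C2. In the product `CC(C)=[C:1](O)[CH2:2][CH:4]=[O:7]`, C1 keeps the hydroxyl group and the double bond but is attached to C2, and C4 has become an aldehyde carbon. So C1-C2 forms and C1-O7 breaks. C4-O7 rises to a double bond, and C4-C2 drops to a single bond. The reacting atoms C1, O7, C4 and C2 make a ring of four atoms at the transition state.

What should such a ring cost? The forecaster reasoned that overlap in a four-membered arrangement with both bonds partly made would be poor, so that the barrier should exceed those of sigmatropic shifts through wider rings. It reasoned further that the hydroxyl group and the alkylidene group on C1 could stabilise separated charge, which should bring the barrier down again. The forecaster pictured positive character on C1 and negative character on O7, and mistakenly took the latter to spread toward C4, whereas in an enolate it spreads onto the terminal carbon, here C2. From this polarised picture the forecaster expected a considerably stretched C1-O7 and a C1-C2 contact that would still be long.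

For the climb the calculation gives a 67.0 kcal/mol barrier in electronic energy at B3LYP-D3/TZVP in the gas phase (above the reactant as the data set optimised it on its own). On this height: the blind forecast of 44.0 kcal/mol for the barrier in electronic energy at B3LYP-D3/TZVP in the gas phase (above the reactant as the data set optimised it on its own) was 23.0 kcal/mol too low. Between the two sides the calculation finds a reaction energy of -14.9 kcal/mol in electronic energy at B3LYP-D3/TZVP in the gas phase (between the molecules of the two sides, each as the data set optimised it on its own). The way back accordingly meets a reverse barrier of 81.9 kcal/mol in electronic energy at B3LYP-D3/TZVP in the gas phase (above the product as the data set optimised it on its own).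

The geometry of the ring is the next question. The saddle point shows lengths of 2.24 Å for C1-C2 and 2.04 Å for C1-O7 at the transition state. On the forming bond: the forecast of 2.05 Å for C1-C2 was 0.19 Å too short. On the breaking bond: the forecast of 1.95 Å for C1-O7 was 0.09 Å too short, which counts as a hit.

How far each bond has changed calls for bond orders, and here the bond orders are of Wiberg's kind, in the IAO basis and the charges are IAO charges, at B3LYP-D3(BJ)/def2-SVP on the data set's geometries. The calculation gives a C1-C2 bond order of 0.38 at the transition state and a C1-O7 bond order of 0.33. The two bonds that only shift in order show a C4-O7 bond order of 1.57 and a C4-C2 bond order of 1.32. As shares of the change between reactant and product: C1-C2 stands at 38% of its change in bond order, and C1-O7 stands at 67% of its change in bond order. On the comparison that the problem asks for: C1-O7 is further along than C1-C2 at the transition state. On the position of the saddle point, on average the two forming and breaking bonds stand at 52% of their change in bond order at the transition state, and the saddle point is central.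

The charges speak to how the electrons are distributed over the ring. The calculation assigns a charge of 0.30 e on C1 at the transition state, a charge of -0.40 e on O7 and a charge of -0.50 e on C2.

In short: a barrier of 67.0 kcal/mol in electronic energy at B3LYP-D3/TZVP in the gas phase (above the reactant as the data set optimised it on its own); C1-O7 further along than C1-C2 at the transition state.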